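In `CC(C)[C:10]1=[C:8](C)[CH2:5][CH:1]=[CH:3][CH2:11]1>>CC(C)[c:10]1[c:8](C)[cH:5][cH:1][cH:3][cH:11]1.[H][H]`, the reacting hydrogens H5 and H11 sit on the ring methylene carbons C5 and C11, and each of these carbons has one substituted and one unsubstituted alkene carbon beside it: C5 lies between C8, which bears the methyl group, and C1, while C11 lies between C10, which bears the isopropyl group, and C3. As drawn, from left to right, this step is a loss of dihydrogen from a cyclohexa-1,4-diene to an arene. The reactant `C[C:8]1=[C:10](C(C)C)[CH2:11][CH:3]=[CH:1][CH2:5]1` has a six-membered carbon ring. Its double bonds are drawn at C10-C8, where both alkene carbons carry a substituent, and at C1-C3, where each alkene carbon carries one hydrogen. The product side holds two separate molecules: `C[c:8]1[cH:5][cH:1][cH:3][cH:11][c:10]1C(C)C`, a benzene ring with the methyl and isopropyl groups on the neighbouring carbons C8 and C10, and dihydrogen, `[H][H]`. One bond is new on that side, H11-H5, between the two departing hydrogens. Two bonds are gone, C11-H11 and C5-H5, and C5 and C11 each carry one hydrogen in the arene. The arene draws all its ring bonds alike, and that includes C11-C10, C11-C3, C8-C5 and C5-C1, each single on the reactant side. Each reaction energy is taken between the separate, relaxed molecules of the two sides; one set of geometries, optimised at B3LYP-D3(BJ)/def2-SVP, serves both levels; electronic energies in the gas phase are used throughout. This step's reaction energy reads -2.2 kcal/mol at B3LYP-D3(BJ)/def2-SVP and 0.4 kcal/mol at ωB97M-V/def2-TZVP: a shift of +2.6 kcal/mol; so the reaction energy changes sign with the level. For this class (117 counted steps), the median shift is +2.7 kcal/mol, with eight of ten between +2.3 kcal/mol and +3.5 kcal/mol; among those counted, this step lies inside that span. Given a further step of the class, the reaction energy at ωB97M-V/def2-TZVP is estimated as the one at B3LYP-D3(BJ)/def2-SVP plus 2.7 kcal/mol, usually to within 0.8 kcal/mol (how far that span reaches from its median); that margin is on the change of level alone. This step by the rule: -2.2 kcal/mol plus 2.7 kcal/mol comes to 0.5 kcal/mol; at ωB97M-V/def2-TZVP the calculation gives 0.4 kcal/mol, a gap of 0.1 kcal/mol, inside the margin.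

How often such an estimate holds was counted on some computed cases of the class; for further cases it may hold less often.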